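Take the drawing, `CC(=O)[CH:7]=[N+:5]=[N-:1].COC(OC)[C:4](C)=[CH2:6]>>COC(OC)[C@@:4]1(C)[N:1]=[N:5][C@H:7](C(C)=O)[CH2:6]1`. C7 carries an acetyl group and one hydrogen, and N5 and N1 run on from it as the diazo chain. On the alkene, C4 carries a methyl group and a dimethoxymethyl group, while C6 is a bare methylene end.

As drawn, from left to right, this step is a 1,3-dipolar cycloaddition of a diazo compound to an alkene.

The new bonds pair the methylene end C6 with the diazo carbon C7, and the terminal nitrogen N1 with the substituted carbon C4. So C7-C6 forms and N1-C4 forms, and a five-membered ring closes through C4, N1, N5, C7 and C6. C6-C4 drops to a single bond, and C7-N5 drops to a single bond. In the product, C4 keeps its methyl and dimethoxymethyl groups and has no hydrogen, and C7 keeps its acetyl group and its hydrogen.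

The saddle point and the minima on both sides were optimised at B3LYP-D3(BJ)/def2-SVP, and every other level here is a single point on those geometries. At the saddle point the reacting atoms form a ring of five atoms, and the carbonyl group on C7 is s-trans, its oxygen on the side of its bond to C7 away from the double bond C7-N5.

A barrier in a paper is always a barrier at some level. So how high is this one, and by how much does the number differ from level to level?

The level is B3LYP-D3(BJ)/def2-SVP in the gas phase, the energies are given in electronic energy and a barrier is counted from the separated molecules, unless something else is named. For this step the starting figure is a 13.0 kcal/mol barrier at B3LYP-D3(BJ)/def2-SVP in the gas phase, in electronic energy, above the separated molecules. The opening single point brings a 20.8 kcal/mol barrier at B3LYP/6-31G(d)//B3LYP-D3(BJ)/def2-SVP in the gas phase, in electronic energy, above the separated molecules. The next one, on that same basis set, carries a 14.8 kcal/mol barrier at M06-2X/6-31G(d)//B3LYP-D3(BJ)/def2-SVP in the gas phase, in electronic energy, above the separated molecules. The last one, back on the basis set of the geometry, carries a 12.4 kcal/mol barrier at PBE0-D3(BJ)/def2-SVP//B3LYP-D3(BJ)/def2-SVP in the gas phase, in electronic energy, above the separated molecules.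

Now the two ends of the path, in the same order of levels. The geometry's own level returns a reaction energy of -29.8 kcal/mol at B3LYP-D3(BJ)/def2-SVP in the gas phase, in electronic energy, between the separate, relaxed molecules of the two sides. The opening single point returns a reaction energy of -24.7 kcal/mol at B3LYP/6-31G(d)//B3LYP-D3(BJ)/def2-SVP in the gas phase, in electronic energy, between the separate, relaxed molecules of the two sides. The next one comes to a reaction energy of -38.0 kcal/mol at M06-2X/6-31G(d)//B3LYP-D3(BJ)/def2-SVP in the gas phase, in electronic energy, between the separate, relaxed molecules of the two sides. The last one comes to a reaction energy of -37.8 kcal/mol at PBE0-D3(BJ)/def2-SVP//B3LYP-D3(BJ)/def2-SVP in the gas phase, in electronic energy, between the separate, relaxed molecules of the two sides.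

What is the gap for each barrier, set against the geometry's own level? Taking the opening single point, from B3LYP-D3(BJ)/def2-SVP to B3LYP/6-31G(d)//B3LYP-D3(BJ)/def2-SVP the barrier, counted from the separated molecules, rises by 7.8 kcal/mol; both barriers are in electronic energy in the gas phase. For the next one, from B3LYP-D3(BJ)/def2-SVP to M06-2X/6-31G(d)//B3LYP-D3(BJ)/def2-SVP the barrier, counted from the separated molecules, rises by 1.8 kcal/mol; both barriers are in electronic energy in the gas phase. And for the last one, from B3LYP-D3(BJ)/def2-SVP to PBE0-D3(BJ)/def2-SVP//B3LYP-D3(BJ)/def2-SVP the barrier, counted from the separated molecules, moves by 0.6 kcal/mol: the two values count as about the same; both barriers are in electronic energy in the gas phase.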